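Student: Here is a step I have to read: `CO[C:1]1=[N:2][C@H:9](c2ccccc2)[CH2:5]1>>CO[C:1](/[N:2]=[CH:9]\c1ccccc1)=[CH2:5]`. Which bonds change, and how high is the barrier?

Tutor: Start with what sits where in the reactant. It holds a four-membered ring of three carbons and one nitrogen. Walk round it from C1, the carbon that carries the methoxy group through its oxygen. C1 is joined by a double bond to N2, and N2 is joined by a single bond to C9. C9 bears the phenyl group and one hydrogen, and it is the stereocentre of the molecule. C5 is a methylene carbon with two hydrogens and no other group, and its single bonds to C9 and C1 close the ring.

Now read the other side of the arrow. There is no ring there: an open chain runs from C5 through C1 and N2 to C9. C5 is a terminal methylene carbon, doubly bonded to C1, and C1 still holds the methoxy group. C9 stands at the other end of the chain, doubly bonded to N2, and still holds the phenyl group and its hydrogen. No hydrogen has changed place, so reactant and product are isomers.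

Compare the two sides atom by atom. C5 and C9 are neighbours in the reactant and the two ends of the chain in the product, so C5-C9 breaks. The phenyl group stands directly on one end of that bond, at C9, and the methoxy group stands on C1, the neighbour of the other end. C1 and N2 share a double bond on the left of the arrow and a single bond on the right, so C1-N2 drops to a single bond. C5-C1 rises to a double bond, and so does N2-C9. Count the double bonds outside the phenyl group: one in the reactant, two in the product.

How high is the barrier to this change?

Energies are electronic, at B3LYP-D3(BJ)/def2-SVP; the barrier is counted from the minimum at the reactant end of the path; each number in a solvent rests on single points at the gas-phase geometries and is set against the gas phase; 0.5 kcal/mol or less counts as about the same.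

For this ring opening the calculation finds a barrier of 36.5 kcal/mol in the gas phase.

With the conductor-like model, acetonitrile raises the barrier by 0.2 kcal/mol; toluene raises it by 0.1 kcal/mol: both count as about the same as in the gas phase.

With SMD, acetonitrile raises the barrier by 1.2 kcal/mol; toluene raises it by 1.2 kcal/mol.

The two continuum models part most for toluene: SMD gives a barrier 1.1 kcal/mol higher than the conductor-like model.

By charge is meant the IAO charge.

The labelled atoms are C1 with its methoxy group, N2, C9 with its phenyl group, and the methylene carbon C5: C5-C9 breaks, C5-C1 and N2-C9 rise to double bonds, and C1-N2 drops to a single bond.

At the transition state the labelled atoms bear 0.12 e more charge, signs aside, than at the reactant end of the path.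

Of every 100 steps computed alike whose labelled atoms bear over 0.10 e more charge, signs aside, at the transition state, acetonitrile in the conductor-like model lowers the barrier in 64, leaves it about the same in 21 and raises it in 15: this step is one of the 21 with about the same barrier; in SMD acetonitrile raises this step's barrier.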